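`C[C:2]([O:3][C@H:9](C1CC1)[CH:7]=[CH2:8])=[CH2:6]`

The bonds of this rearrangement change within a ring of six atoms, C2, O3, C9, C7, C8 and C6, and the calculation finds this ring at the saddle point in a boat shape. The reactant `C[C:2]([O:3][C@H:9](C1CC1)[CH:7]=[CH2:8])=[CH2:6]` carries two terminal methylene groups, C6 on the side of the oxygen-bearing carbon C2 and C8 at the end of the vinyl group on C9. Between these two ends the new bond C6-C8 forms. Across the ring, the bond O3-C9 breaks. The remaining four bonds of the ring exchange their character as drawn: C2-O3 rises to a double bond, C9-C7 rises to a double bond, C6-C2 drops to a single bond, and C7-C8 drops to a single bond. What results is the ketone `C[C:2](=[O:3])[CH2:6][CH2:8]/[CH:7]=[CH:9]/C1CC1`, in which the cyclopropyl group stands on C9 as it did at the start.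

How high is the saddle point of this step? The question has several correct answers, and each belongs to a stated convention. For what comes next, barriers are counted from the reactant at its lowest located minimum; unless something else is named they are given in electronic energy, in the gas phase, at ωB97M-V/def2-TZVP//B3LYP-D3(BJ)/def2-SVP. Under this convention the boat saddle point has a barrier in electronic energy above the reactant at its lowest located minimum at ωB97M-V/def2-TZVP//B3LYP-D3(BJ)/def2-SVP in the gas phase that comes to 32.9 kcal/mol.

From where is the climb counted? The path that leads back from the saddle point ends in a minimum of its own, and counting from that point yields a barrier in electronic energy above the minimum at the reactant end of the path at ωB97M-V/def2-TZVP//B3LYP-D3(BJ)/def2-SVP in the gas phase that comes to 33.0 kcal/mol.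

What do other levels of theory give for the same structures? Here, on the geometries optimised at B3LYP-D3(BJ)/def2-SVP, the saddle point's and those of the minima on both sides, the barrier in electronic energy above the reactant at its lowest located minimum in the gas phase comes to 26.7 kcal/mol at B3LYP-D3(BJ)/def2-SVP, 27.4 kcal/mol at B3LYP/6-31G(d), 34.4 kcal/mol at ωB97X-D/def2-SVP and 32.9 kcal/mol at ωB97M-V/def2-TZVP. How far does a change of level move the value? For one of the two changes considered, going from B3LYP-D3(BJ)/def2-SVP to B3LYP/6-31G(d)//B3LYP-D3(BJ)/def2-SVP, in electronic energy in the gas phase, moves the barrier, counted from the reactant at its lowest located minimum, by 0.7 kcal/mol, which counts as about the same. For the other, going from B3LYP-D3(BJ)/def2-SVP to ωB97X-D/def2-SVP//B3LYP-D3(BJ)/def2-SVP, in electronic energy in the gas phase, raises the barrier, counted from the reactant at its lowest located minimum, by 7.7 kcal/mol.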